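The forecaster had the drawn structures, the list of bonds that change, the level and the medium, and no number from the calculation. The reactant is `C=C/C=C\CC[Si](C)(C)C`, a diene whose inner double bond carries a two-carbon arm that ends in a trimethylsilyl group. The product is `C/C=C\C=C\C[Si](C)(C)C`. With labels the step reads `C[Si](C)(C)C[CH2:5]/[CH:9]=[CH:8]\[CH:7]=[CH2:1]>>C[Si](C)(C)C/[CH:5]=[CH:9]/[CH:8]=[CH:7]\[CH3:1]`. H5 sits on C5, the saturated carbon next to the diene, and the carbon that bears silicon is attached to C5 as well. On the way to the product H5-C5 breaks and H5-C1 forms, where C1 is the terminal methylene end of the diene. In the drawing, C5-C9 rises to a double bond and C9-C8 drops to a single bond. Likewise C8-C7 rises to a double bond and C7-C1 drops to a single bond. The diene has moved one position along the chain, and C1 has become a methyl group.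

From this the forecaster pictured a hydrogen bridging the two ends of the five-carbon unit while the double bonds move. It reasoned that a strong bond from carbon to hydrogen would have to be partly given up, with only partial repayment from the new one. The forecaster argued that the parent shift of this kind should serve as the starting value for the barrier. It thought that the silicon-bearing substituent on C5 would steady that carbon as it lets go of H5, and that an alkyl group there would weaken the departing bond. The forecaster concluded that the barrier should therefore come out somewhat under the parent value. On geometry, the forecaster reasoned that the product should be the more stable side, with its more substituted diene. It expected the breaking bond to be marginally the shorter of the two at the saddle point. The forecaster judged that such shifts would pass through almost symmetric geometries, and that the transition state would be central.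

Now to the optimised saddle point, starting with the two bonds to the moving hydrogen. For reference, the calculation has H5-C5 at 1.11 Å at the reactant end of the path, an ordinary bond from carbon to hydrogen. On the arriving side the geometry shows H5-C1 at 1.46 Å at the transition state. The forecast of 1.44 Å for H5-C1 came out 0.02 Å too short, which counts as a hit. On the departing side it shows H5-C5 at 1.42 Å. For that second distance, the forecast of 1.41 Å for H5-C5 came out 0.01 Å too short, which counts as a hit.

The next question is how far each bond has come in electronic terms. A word on definitions: the bond orders are of Wiberg's kind, in the IAO basis and the charges are IAO charges, at B3LYP-D3(BJ)/def2-SVP. The hydrogen is shared between its two carbons with a bond order of 0.47 for H5-C5 at the transition state and a bond order of 0.45 for H5-C1. Along the carbon chain the analysis finds a bond order of 1.34 for C5-C9, a bond order of 1.48 for C9-C8 and a bond order of 1.44 for C8-C7. The remaining link has a bond order of 1.40 for C7-C1. Measured as progress, on average the two forming and breaking bonds stand at 48% of their change in bond order. As to where the saddle point lies, the blind forecast that the transition state would be central holds: the saddle point is central.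

That leaves the height of the climb. The convention for the energies: the level is PBE0-D3(BJ)/def2-TZVP//B3LYP-D3(BJ)/def2-SVP in the gas phase and the energies are given in free energy (low modes after Grimme, 1 M), unless something else is named; a barrier is counted from the reactant at its lowest located minimum. The product side lies at a -6.6 kcal/mol reaction energy in free energy (low modes after Grimme, 1 M) between the separate, relaxed molecules of the two sides at PBE0-D3(BJ)/def2-TZVP//B3LYP-D3(BJ)/def2-SVP in the gas phase. Other functionals were tried on the same geometry, among them one with a barrier of 34.7 kcal/mol in free energy (low modes after Grimme, 1 M) above the reactant at its lowest located minimum at ωB97M-V/def2-TZVP//B3LYP-D3(BJ)/def2-SVP in the gas phase. The value to be judged is a barrier of 30.0 kcal/mol in free energy (low modes after Grimme, 1 M) above the reactant at its lowest located minimum at PBE0-D3(BJ)/def2-TZVP//B3LYP-D3(BJ)/def2-SVP in the gas phase. Against this number, the blind forecast of 35.5 kcal/mol for the barrier in free energy (low modes after Grimme, 1 M) above the reactant at its lowest located minimum at PBE0-D3(BJ)/def2-TZVP//B3LYP-D3(BJ)/def2-SVP in the gas phase came out 5.5 kcal/mol too high.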